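How far along its path does the saddle point of this step lie, and where does that place the step among the others of its class?

In `O=S(=O)(c1ccccc1)[CH:9]=[N+:4]=[N-:2]` the carbon C9 carries one hydrogen and a phenylsulfonyl group, bonded through sulfur, and it is doubly bonded to N4. The sulfur of that group carries two doubly bonded oxygens and a phenyl ring, a ring of six carbons. N4 bears the formal positive charge, and N2, at the end of the chain, bears the formal negative charge. In `c1coc([C:7]#[CH:6])n1` the terminal carbon C6 carries one hydrogen, and C7, triply bonded to C6, carries an oxazole ring. This ring has five members and is joined to C7 through the ring carbon that stands between the ring oxygen and the ring nitrogen. Written out with its labels, the step is `O=S(=O)(c1ccccc1)[CH:9]=[N+:4]=[N-:2].c1coc([C:7]#[CH:6])n1>>O=S(=O)(c1ccccc1)[C@@H:9]1[N:4]=[N:2][CH:6]=[C:7]1c1ncco1`.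

As drawn, from left to right, this step is a 1,3-dipolar cycloaddition of a diazo compound to an alkyne.

Two bonds form, and each joins an end of the three-atom diazo chain to an end of the alkyne. C9-C7 forms between the carbon bearing the sulfonyl group and the carbon bearing the oxazole ring. N2-C6 forms between the terminal nitrogen and the alkyne carbon that bears the hydrogen. As drawn, no bond breaks. C9-N4 drops to a single bond, and C7-C6 drops to a double bond. Between N2 and N4 a double bond is drawn on both sides of the arrow, and the two formal charges of the diazo chain are absent from the product. At the saddle point, C9, N4, N2, C6 and C7 form a ring of five atoms.

The product holds a ring of five members, three carbons and two nitrogens, with the sequence C9, N4, N2, C6, C7. C9 now has four different neighbours: its hydrogen, the sulfur of the sulfonyl group, N4 and C7. C6 keeps its hydrogen, and C7 keeps the oxazole ring. The sulfonyl group and the oxazole ring therefore stand on adjacent carbons of the new ring. The phenyl ring and the oxazole ring are drawn unchanged from start to finish.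

Energies are electronic, at B3LYP-D3(BJ)/def2-SVP in the gas phase, counted from the complex of the two partners; how far a bond has come means the share made of its change in Wiberg bond order between the path's two ends. This step's barrier is 19.6 kcal/mol and its reaction energy -47.3 kcal/mol. The saddle point in numbers: C9-C7 2.23 Å (bond order 0.31) and N2-C6 2.27 Å (bond order 0.28). There the two forming bonds have come 27% of their way on the mean; in its class, 233 steps computed alike, the median is 27% and eight of ten lie between 23% and 30%: this step lies inside that span. Up to a reaction energy of -44.0 kcal/mol, their median, these steps make up the more downhill half, with saddle points at a median of 25%; the other half at 28%: in this class the bonds have come less far at the saddle points of the more downhill steps; this step is of the more downhill half. Three classes computed alike, in the order of their median reaction energies, each with that median and with the median of how far the bonds have come at its saddle points: this step's class, 233 steps: -44.0 kcal/mol, 27%; a [2+2] cycloaddition of a ketene with a carbonyl compound to a beta-lactone, 342 steps: -30.7 kcal/mol, 34%; an ester pyrolysis (syn elimination of an acid from a carboxylic or carbonic ester), 54 steps: +9.6 kcal/mol, 53%. In this step's class the bonds have come within 4 points of the class's median in eight of ten or more of the steps: so much to allow for on a next step of the class; less far the more downhill that next step is.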